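`C[Si](C)(C)C[N:2]=[N+:9]=[N-:3].C[C:7]#[CH:5]`

Five atoms make up the ring in which the bonds change: N2, N9 and N3, the three nitrogens in a row on one partner, and C5 and C7, the two carbons of the triple bond on the other. Drawn out, the reaction is `C[Si](C)(C)C[N:2]=[N+:9]=[N-:3].C[C:7]#[CH:5]>>C[Si](C)(C)C[n:2]1[n:9][n:3][c:7](C)[cH:5]1`. The step drawn here, read from left to right, is a 1,3-dipolar cycloaddition of an azide to an alkyne.

Read the left side the way you read any starting material. N2 carries a methylene group, and that methylene group carries a silicon with three methyl groups on it. N9 sits in the middle of the nitrogen chain with a formal plus charge, and N3 sits at the open end of the chain with a formal minus charge. In the other partner, C7 carries a methyl group, C5 carries a hydrogen, and a triple bond joins the two carbons.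

Now read the right side. The five atoms stand in one ring, closed by two new bonds: N2-C5 forms and N3-C7 forms. The methylene group with its silicon stays on N2 and the methyl group stays on C7, so those two groups end up on ring atoms that are not neighbours.

For the numbers that come next, unless the sentence names something else, read every energy as electronic energy at B3LYP-D3(BJ)/def2-SVP in the gas phase and every barrier as measured from the complex of the two partners. For the bonds, by bond order is meant the Wiberg bond order in the IAO basis.

The atoms to watch are N2 with C5 and N3 with C7: at 3% of the stretch of the path in which the bonds change, the electronic energy at B3LYP-D3(BJ)/def2-SVP in the gas phase is 14.2 kcal/mol above the complex of the two partners, with N2-C5 at 2.43 Å (bond order 0.08), N3-C7 at 2.55 Å (0.07).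

Where does the transition state lie on this stretch? The transition state comes at 29% of the stretch of the path in which the bonds change. How high does it stand? The calculation finds a barrier that comes to 20.3 kcal/mol in electronic energy above the complex of the two partners at B3LYP-D3(BJ)/def2-SVP in the gas phase. Right beside it comes a barrier that comes to 23.5 kcal/mol in electronic energy above the complex of the two partners at ωB97M-V/def2-TZVP//B3LYP-D3(BJ)/def2-SVP in the gas phase. How far have the two forming bonds got at that point? At the transition state the two forming bonds stand, on average, at 21% of their change in bond order; under 40% counts as early and over 60% as late, so it is early; the per cent of the stretch measures something else, the place on the way.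

Do N2-C5 and N3-C7 change together or one after the other? Along the path N2-C5 and N3-C7 change together. At which place on the stretch is each of them half changed? N2-C5 is half changed at 55% of the stretch of the path in which the bonds change, and N3-C7 is half changed at 55% of that stretch. The path runs in one stage.

The same pairs of atoms, N2 with C5 and N3 with C7, are worth a second look: at 50% of the stretch of the path in which the bonds change, the electronic energy at B3LYP-D3(BJ)/def2-SVP in the gas phase is 13.3 kcal/mol above the complex of the two partners, with N2-C5 at 1.98 Å (bond order 0.56), N3-C7 at 1.96 Å (0.58). The path goes on beyond the point at 50% of that stretch: the energy there is still 83.5 kcal/mol above the minimum at the product end of the path. The whole step comes with a reaction energy that comes to -70.2 kcal/mol in electronic energy between the minima at the two ends of the path at B3LYP-D3(BJ)/def2-SVP in the gas phase.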